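`COC[C@H:8]([CH:4]=[CH2:6])[O:5][C:3]#[N:1]`

Six atoms make up the ring in which the bonds change at the saddle point: N1, C3, O5, C8, C4 and C6. In the reactant `COC[C@H:8]([CH:4]=[CH2:6])[O:5][C:3]#[N:1]` five of the links between them are already there. O5 ties the cyanate carbon C3 to C8, C8 bears the vinyl group that begins at C4, and C6 is the open methylene end of that group. The sixth link is missing.

What has to happen for the product `COC/[CH:8]=[CH:4]\[CH2:6][N:1]=[C:3]=[O:5]` to appear? N1-C6 forms, and O5-C8 breaks. The other four links stay, with their orders changed as drawn. C3-O5 rises to a double bond and so does C8-C4. N1-C3, a triple bond in the cyanate group, is drawn as a double bond in the isocyanate group. C4-C6 drops to a single bond. The methoxymethyl group on C8 is outside the ring of reacting atoms and is carried along unchanged.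

Where do the structures of this step come from? The saddle point and the minima on both sides were optimised at B3LYP-D3(BJ)/def2-SVP, and the remaining levels were applied to these structures as they stood.

How high is the barrier, and how does the number depend on the level that is named with it? For what comes next, energies are given in electronic energy at B3LYP-D3(BJ)/def2-SVP in the gas phase, unless something else is named, and a barrier is counted from the reactant at its lowest located minimum.

At the level of the geometries the climb comes out as a 15.4 kcal/mol barrier in electronic energy above the reactant at its lowest located minimum at B3LYP-D3(BJ)/def2-SVP in the gas phase.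

What do the other levels make of the same step? The next level in line yields a 23.1 kcal/mol barrier in electronic energy above the reactant at its lowest located minimum at M06-2X/6-31G(d)//B3LYP-D3(BJ)/def2-SVP in the gas phase. With a third level the calculation arrives at a 21.8 kcal/mol barrier in electronic energy above the reactant at its lowest located minimum at ωB97X-D/def2-SVP//B3LYP-D3(BJ)/def2-SVP in the gas phase. The fourth level has a 19.7 kcal/mol barrier in electronic energy above the reactant at its lowest located minimum at ωB97X-D/def2-TZVP//B3LYP-D3(BJ)/def2-SVP in the gas phase.

How does the energy of the two sides compare at each of these levels? At the level of the geometries the step has a -30.3 kcal/mol reaction energy in electronic energy between the separate, relaxed molecules of the two sides at B3LYP-D3(BJ)/def2-SVP in the gas phase. Then comes a -24.4 kcal/mol reaction energy in electronic energy between the separate, relaxed molecules of the two sides at M06-2X/6-31G(d)//B3LYP-D3(BJ)/def2-SVP in the gas phase. The remaining two levels give a -31.0 kcal/mol reaction energy in electronic energy between the separate, relaxed molecules of the two sides at ωB97X-D/def2-SVP//B3LYP-D3(BJ)/def2-SVP in the gas phase and a -28.1 kcal/mol reaction energy in electronic energy between the separate, relaxed molecules of the two sides at ωB97X-D/def2-TZVP//B3LYP-D3(BJ)/def2-SVP in the gas phase.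

By how much does each barrier differ from that of the geometries' own level? Set against B3LYP-D3(BJ)/def2-SVP, M06-2X/6-31G(d)//B3LYP-D3(BJ)/def2-SVP raises the barrier, counted from the reactant at its lowest located minimum, by 7.6 kcal/mol, both in electronic energy in the gas phase. Set against B3LYP-D3(BJ)/def2-SVP, ωB97X-D/def2-SVP//B3LYP-D3(BJ)/def2-SVP raises the barrier, counted from the reactant at its lowest located minimum, by 6.3 kcal/mol, both in electronic energy in the gas phase. Set against B3LYP-D3(BJ)/def2-SVP, ωB97X-D/def2-TZVP//B3LYP-D3(BJ)/def2-SVP raises the barrier, counted from the reactant at its lowest located minimum, by 4.3 kcal/mol, both in electronic energy in the gas phase.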